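`C1CC1[N+:7](=[CH2:9])[O-:1].CCC[C:3]#[N:4]>>CCC[C:3]1=[N:4][CH2:9][N:7](C2CC2)[O:1]1`

`C1CC1[N+:7](=[CH2:9])[O-:1].c1coc([C:3]#[N:4])n1>>c1coc([C:3]2=[N:4][CH2:9][N:7](C3CC3)[O:1]2)n1`

The two reactions drawn here belong to one class: read from left to right, each is a 1,3-dipolar cycloaddition of a nitrone to a cyano group.

What stays the same in the propyl member and the oxazol-2-yl member: the nitrone. Its three reacting atoms run C9, N7, O1. C9 is a methylene end, double-bonded to N7; N7 carries the formal plus charge and a cyclopropyl group; O1 carries the formal minus charge. The partner in each reaction brings a cyano group, C3 triple-bonded to N4. Two bonds form: C9-N4 and O1-C3. C9-N7 drops to a single bond, and N4-C3 drops to a double bond. No pair of atoms drawn bonded on the left comes apart on the right.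

The one thing changed is the group on C3, an atom that gains a bond. In the propyl member it is an unbranched chain of three carbons, joined through its end carbon. In the oxazol-2-yl member it is a five-membered ring of three carbons, one oxygen and one nitrogen, joined through the ring carbon between that oxygen and that nitrogen. Each product is a five-membered ring of O1, C3, N4, C9 and N7, with the cyclopropyl group on N7 and the member's own group on C3.

The numbers compared are barriers at B3LYP-D3(BJ)/def2-SVP in the gas phase; two barriers that lie 1.0 kcal/mol or less apart count as too close to call; the two barriers have the same kind of zero: the separated molecules; both kinds of energy rest on the geometries computed at B3LYP-D3(BJ)/def2-SVP, and the harmonic frequencies are computed there too; for the free energies every molecule counts as an ideal gas at 1 atm and 298.15 K; from two separated molecules a barrier in free energy also counts the free motion that is lost when the two move as one at the saddle point, which the electronic energy leaves out.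

In electronic energy the calculation gives 13.6 kcal/mol for the propyl member and 9.5 kcal/mol for the oxazol-2-yl member: the two lie 4.1 kcal/mol apart, and the oxazol-2-yl member has the lower barrier.

For the propyl member the barrier in free energy is 27.1 kcal/mol, for the oxazol-2-yl member it is 22.9 kcal/mol; between the two lies a gap of 4.2 kcal/mol, the oxazol-2-yl member being the lower.

With the change of the kind of energy the propyl member's barrier moves by +13.5 kcal/mol and the oxazol-2-yl member's by +13.4 kcal/mol; with its sign, as the oxazol-2-yl member's barrier less the propyl member's, the gap reads -4.1 kcal/mol and then -4.2 kcal/mol: a move of 0.1 kcal/mol.

Across 36 counted pairs of 31 reactions in this class, 14.0 kcal/mol is the median size of a barrier's move and 0.3 kcal/mol that of a gap's; eight of ten gaps move by 0.6 kcal/mol or less; of the 26 pairs with a called gap in electronic energy the order is the same in free energy for 25, the other way round for none and too close to call for 1; the class's count takes in this pair too.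

With a further pair of the class in view, the gap in free energy is usually found within 0.6 kcal/mol of the gap in electronic energy; the barriers themselves move at least twice as far: 14.0 kcal/mol in the median against 0.3 kcal/mol; the 0.6 kcal/mol comes from the spread of the gaps' moves and says nothing of the error of the harmonic treatment.

For this pair the gap's move is 0.1 kcal/mol: within the 0.6 kcal/mol that covers eight cases of ten; the pair's order holds: the oxazol-2-yl member has the lower barrier in electronic energy and in free energy.

How often such an estimate holds was counted on some computed cases of the class; for further cases it may hold less often.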